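`[O:2]=[C:3]([c:4]1cc(cc(c1)C(F)(F)F)N(C(=O)CCl)Cc1cc(ccc1)[N+]([O-])=O)[NH:5][c:1]1c(Cl)ncc[cH:6]1`

Start at C3-N5, the bond that joins the carbonyl carbon to the amide nitrogen, and keep it in view while you take in the whole molecule: `[O:2]=[C:3]([c:4]1cc(cc(c1)C(F)(F)F)N(C(=O)CCl)Cc1cc(ccc1)[N+]([O-])=O)[NH:5][c:1]1c(Cl)ncc[cH:6]1`. The step is a turn around the carbon-nitrogen bond in an N-aryl amide. On the carbon end you find O2 and C4, and C4 belongs to a benzene ring that also carries a trifluoromethyl group and a second amide nitrogen. That nitrogen has no hydrogen; its arms are a chloroacetyl group and a benzyl group bearing a nitro group. On the nitrogen end you find H5 and C1, and C1 belongs to a pyridine ring, with C6 on one side and a chlorine-bearing carbon on the other. The origin of both geometries and energies is OrbMol v2 (a neural network potential).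

The drawing gives you connections and leaves the shape open, so ask it some questions. Which group faces O2 as the turn proceeds? The side of O2 is held by C1 at the outset and by H5 at the finish. How do those groups stand midway? At the top both groups on N5 lean toward O2, one on each face of the carbonyl plane. How far does each of them travel? The torsion angle O2-C3-N5-H5 reads 66° at the top, against about 170° at the outset and about 10° at the finish. At the outset the torsion O2-C3-N5-C1 is about 0°, at the top -69°, at the finish about -165°. Does N5 keep its shape on the way? The angle sum at N5 is 360° at the outset, about 345° at the top and 360° at the finish. What happens to the moving bond itself? At the outset C3-N5 is 1.36 Å, at the top 1.44 Å, at the finish 1.37 Å. And its neighbour on the carbonyl side? C3-C4 measures 1.49 Å at the top, against 1.50 Å at the outset and 1.50 Å at the finish.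

Does the motion stay on one bond? N5-C1 turns as well on the way, and the group joined through C3-C4 turns as well. How far does the pyridine ring go? The tilt about N5-C1, counted from flat, goes from about 0° at the outset to about 25° at the top and to about 40° at the finish.

Now turn to the energies along this path. The potential approximates ωB97M-V with def2-TZVPD. You read them on one common scale. Counting starts at the first minimum, with gas-phase electronic energy. The climb to the top costs a 14.0 kcal/mol barrier. The path was traced from one starting conformer. Counted from the start, the final form is 3.3 kcal/mol higher. That leaves a return barrier of 10.7 kcal/mol. One limit on the path remains for you to note. Only one of the two paths over the top was computed.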